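Look at the groups on the reacting atoms, as you can read them off this drawing: `[CH:1]#[N+:9][NH-:6].COc1ccc(C[C:8]#[CH:4])cc1>>COc1ccc(C[c:8]2[cH:1][n:9][nH:6][cH:4]2)cc1`. The step drawn here, read from left to right, is a 1,3-dipolar cycloaddition of a nitrile imine to an alkyne.

What do you find on the left? One molecule is a chain of three heavy atoms, C1, N9 and N6. C1 carries one hydrogen and a triple bond to N9. N9 bears a formal positive charge, and N6 bears one hydrogen and a formal negative charge. The other molecule is an alkyne, with its triple bond between C8 and C4. And what sits on those two carbons? C4 carries one hydrogen. C8 carries a methylene group, and that methylene group links to a benzene ring with a methoxy group para to it. What stands on the right? One molecule, a pyrazole, whose five-membered ring runs through C8, C1, N9, N6 and C4, with a hydrogen on N6 and the methylene group on C8. Which bonds are new? C1-C8 forms, and N6-C4 forms. Which are gone? No pair of atoms comes apart. The two formal charges are gone.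

The comparison is of electronic energies in the gas phase; by reaction energy is meant the difference between the separate, relaxed molecules of the two sides; only the level of the energy changes: the geometries are those of B3LYP-D3(BJ)/def2-SVP. From M06-2X/def2-TZVP to ωB97M-V/def2-TZVP this step's reaction energy goes from -106.3 kcal/mol to -109.7 kcal/mol; that is a shift of -3.4 kcal/mol. Within the class, over 384 counted steps, the shift has a median of -4.0 kcal/mol, eight of ten from -5.1 kcal/mol to -3.1 kcal/mol; among those counted, this step lies inside that span. For a further step of this class, take 4.0 kcal/mol off its reaction energy at M06-2X/def2-TZVP to estimate the one at ωB97M-V/def2-TZVP, with a margin of 1.1 kcal/mol (how far the span above reaches from its median); such a margin covers the move from one level to the other and says nothing of the error left at the second. On this step: -106.3 kcal/mol less 4.0 kcal/mol gives -110.3 kcal/mol; at ωB97M-V/def2-TZVP the calculation gives -109.7 kcal/mol; the difference, 0.6 kcal/mol, is inside the margin.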